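Student: In `C[C:7]1=[C:1](C)C[N:6]=[C:9]1N>>C[C:7]1=[C:9](N)[N:6]2C[C@:1]21C`, what happens between the ring nitrogen and the far alkene carbon, and how much does it cost?

Let us begin with what the drawing shows. The reactant `C[C:1]1=[C:7](C)[C:9](N)=[N:6]C1` is a five-membered ring. C1 and C7 are joined by a double bond, and each of them carries a methyl group. C7 is also bonded to C9, which bears the amino group and is doubly bonded to the ring nitrogen N6. Between N6 and C1 sits a single methylene carbon, which closes the ring. In the product `C[C:7]1=[C:9](N)[N:6]2C[C@@:1]12C` the amino group is still on C9 and both methyl groups are where they were, but N6 is now attached to C1 as well.

Go through the bonds one at a time. C1-N6 forms. C7-C1 drops to a single bond. C9-C7 rises to a double bond. C9-N6 drops to a single bond. N6, the methylene carbon and C1 now make a three-membered ring, and N6, C1, C7 and C9 make a four-membered one; the two share the new bond. C1 ends up with four different neighbours and is drawn as a stereocentre.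

That leaves several things open. How high is the barrier? Where on the path does the transition state lie? Do the four bond changes come in one sweep or in separate stages? How long is the new bond at the top, and how long near the end?

Two conventions come before any number. For the bonding, by bond order is meant the Wiberg bond order in the IAO basis, by charge the IAO charge. For the energies, the level is B3LYP-D3(BJ)/def2-SVP in the gas phase and the energies are given in electronic energy, unless something else is named; a barrier is counted from the minimum at the reactant end of the path.

Now walk along the path and keep your eye on the distance between N6 and C1, the one contact that has to become a bond. Close to the summit, at 24% of the stretch of the path in which the bonds change the electronic energy at B3LYP-D3(BJ)/def2-SVP in the gas phase is 77.9 kcal/mol above the minimum at the reactant end of the path, with C1-N6 at 1.96 Å (bond order 0.44). As for the saddle point itself, the transition state comes at 27% of the stretch of the path in which the bonds change. The calculation also gives a verdict on its character: judged by how far the bond changes have come, the transition state is central.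

On the question of sequence, along the path the bonds change in one stage. For the new bond in particular, C1-N6 is half changed at 29% of the stretch of the path in which the bonds change.

The climb comes out as a barrier of 77.9 kcal/mol in electronic energy above the minimum at the reactant end of the path at B3LYP-D3(BJ)/def2-SVP in the gas phase. A single-point energy on the same geometries yields a barrier of 77.6 kcal/mol in electronic energy above the minimum at the reactant end of the path at ωB97M-V/def2-TZVP//B3LYP-D3(BJ)/def2-SVP in the gas phase.

What remains is the product end of the stretch. Look once again at the pair N6 and C1, and at the energy that goes with it. There, at 97% of the stretch of the path in which the bonds change the electronic energy at B3LYP-D3(BJ)/def2-SVP in the gas phase is 66.7 kcal/mol above the minimum at the reactant end of the path, with C1-N6 at 1.60 Å (bond order 0.85).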